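Which groups sit on or next to the reacting atoms? All four reacting carbons carry one hydrogen and stand beside a group in the drawing: `O=c1o[cH:8][cH:1][cH:7][cH:3]1.C/[CH:6]=[CH:2]/[N+](=O)[O-]>>C[C@@H:6]1[C@@H:3]2C(=O)O[C@@H:8]([CH:1]=[CH:7]2)[C@H:2]1[N+](=O)[O-]`.

The step drawn here, read from left to right, is a Diels-Alder reaction of a 2-pyrone with an alkene.

What surrounds the reacting atoms of the pyrone? Its six-membered ring holds five carbons and one oxygen. C8 is bonded to the ring oxygen, and C3 is bonded to the carbonyl carbon, which is itself bonded to that same oxygen.

What surrounds those of the alkene? C6 carries the methyl group and C2 the nitro group, drawn trans across C6-C2.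

Which bonds are new, and which are gone? C3-C6 forms and C8-C2 forms. Neither reactant loses a bond outright. With the pyrone ring drawn in alternating bonds, C3-C7 and C1-C8 each drop to a single bond, and C7-C1 rises to a double bond. C6-C2 drops to a single bond.

What is the product? It is one bridged molecule, `C[C@H:6]1[C@H:2]([N+](=O)[O-])[C@@H:8]2[CH:1]=[CH:7][C@H:3]1C(=O)O2`, with C3 and C8 as bridgeheads. Three two-atom bridges join them: C7-C1, C6-C2, and the carbonyl carbon with the ring oxygen as an ester group. C3, C6, C2 and C8 are each drawn with a defined configuration.

By reaction energy is meant the difference between the separate, relaxed molecules of the two sides; both levels are run on one set of geometries, from B3LYP-D3(BJ)/def2-SVP; the energies are electronic, in the gas phase. At M06-2X/def2-TZVP this step's reaction energy is -26.3 kcal/mol; at ωB97M-V/def2-TZVP it is -30.0 kcal/mol: a shift of -3.7 kcal/mol. In this class, with 317 steps counted, the same change of level shifts the reaction energy by -4.1 kcal/mol in the median, by -4.7 kcal/mol to -3.5 kcal/mol in eight of ten; this step, one of those counted, lies inside that span. As to a further step of the class, take 4.1 kcal/mol off its reaction energy at M06-2X/def2-TZVP to estimate the one at ωB97M-V/def2-TZVP; the margin is 0.6 kcal/mol (how far the span above reaches from its median); the margin tells how well the one level can stand in for the other in this class, not how accurate either is. On this step: -26.3 kcal/mol less 4.1 kcal/mol gives -30.4 kcal/mol; the calculation at ωB97M-V/def2-TZVP has -30.0 kcal/mol; 0.4 kcal/mol apart, inside the margin.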